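How high is the barrier for the palladium complex in this step? The drawing gives the step: `[Pd+:1]<-1([CH2:2][CH2:5]c2csc(c2)/C=C2\C(=O)NC(N2)=O)<-[P:4](c2ccccc2)(c2ccccc2)CCC[P:6]1(c1ccccc1)c1ccccc1>>[PdH+:1]<-1<-2(<-[CH2:2]=[CH:5]1c1cc(/C=C3/NC(NC3=O)=O)sc1)<-[P:6](c1ccccc1)(c1ccccc1)CCC[P:4]2(c1ccccc1)c1ccccc1`. C5 carries a thiophene ring, and an exocyclic carbon-carbon double bond links that ring to a hydantoin ring. What happens here is the loss of a beta hydrogen from a cationic palladium alkyl to the metal. An arrow marks a ligand atom that lends electrons to the metal, and arrows from neighbouring carbons stand for one side-on hold. Behind both geometries and energies stands OrbMol v2, which is a neural network potential. The ligands of Pd1 at the start include bis(diphenylphosphino)propane. The complex holds a single positive charge overall, with no counterion. It is not drawn, but at the start H5 and C5 are already held by Pd1, an agostic contact. By the drawing, Pd1-H5 forms, and C5-H5 breaks; C5 joins Pd1 as part of the bound alkene. At the start C2 stands across Pd1 from P6, at the end the former H5 from P4, and no rearranged form was calculated.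

A blind forecast came first, given the structures, the kind of step and a remark on the starting form, and no number. The forecaster reasoned that the agostic contact had already carried the start far along the path, leaving mostly a slide of H5 from carbon to metal with little reorganisation, and judged that the electron-poor cationic metal kept the barrier small. The chelating diphosphine, with its wide bite and phenyl groups, was taken to hold the two phosphorus atoms adjacent and to leave a tight pocket that kept hydride and alkene side by side, while its donor strength helped back-donation into the new alkene. A cost was foreseen as well, for the new hydride sat opposite a phosphorus atom and the two strong donors competed for the same metal orbital. The thienyl group on C5 and its unsaturated chain were thought to stabilise the forming double bond and make the alkene a better acceptor, offsetting part of the lost carbon-hydrogen bond, although the substituted C5 was expected to hold the metal more loosely than C2. The forecaster therefore judged the end slightly uphill and placed the saddle point late, with Pd1-H5 almost a finished hydride bond and C5-H5 substantially broken.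

OrbMol v2 approximates ωB97M-V/def2-TZVPD; a small network taught at this level on like steps corrected its electronic energies. Zero-point energy is not part of the electronic energies, while a hydrogen moves in this step. Gas-phase electronic energy is meant, counted from the first minimum. The path passes through a saddle point 5.8 kcal/mol above the start. The barrier rests on one initial conformer. The step ends 2.0 kcal/mol above its start. For the barrier the guess was 4.5 kcal/mol, 1.3 kcal/mol too low. The guess for the end minus the start, 3.0 kcal/mol, was 1.0 kcal/mol too high. At the top of the barrier Pd1-H5 is 1.60 Å, in the final form 1.55 Å. The forecast of 1.60 Å for Pd1-H5 in the transition state met the computed value. C5-H5 is 1.15 Å in the starting form and 1.64 Å at the top of the barrier. For C5-H5 in the transition state the forecast stood at 1.50 Å, 0.14 Å too short. Pd1-C5 goes from 2.39 Å in the starting form to 2.26 Å at the top of the barrier. In the starting form Pd1-C2 is 2.03 Å, at the top of the barrier 2.15 Å, in the final form 2.34 Å. Pd1-P4 goes from 2.23 Å in the starting form to 2.32 Å at the top of the barrier and to 2.38 Å in the final form. Pd1-P6 runs from 2.36 Å in the starting form to 2.30 Å at the top of the barrier and to 2.26 Å in the final form. C2-C5 is 1.51 Å in the starting form, 1.41 Å at the top of the barrier and 1.36 Å in the final form. The earlier and later steps of the cycle were not computed.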